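The task is to say which ring closures are open when the dipole `C/[N+:7]([CH2-:6])=[CH:4]/[C:10](C)=[O:8]` meets the alkene `COC(=O)O[CH:2]=[CH2:5]`, and what barrier each of them has.

Begin with the groups as drawn. In the dipole, C6 is an unsubstituted methylene end with the formal negative charge. N7, next to it, bears a methyl group and the formal positive charge. C4, joined to N7 by a double bond, bears one hydrogen and, through C10, an acetyl group. In the alkene, C2 bears the methoxycarbonyloxy group through an oxygen, and C5 is an unsubstituted methylene end. Each product as drawn holds a five-membered ring with one nitrogen.

The two ends of the dipole can meet the two ends of the alkene in two pairings. In one, C4-C5 and C6-C2 form, as in `C/[N+:7]([CH2-:6])=[CH:4]/[C:10](C)=[O:8].COC(=O)O[CH:2]=[CH2:5]>>COC(=O)O[C@@H:2]1[CH2:6][N:7](C)[C@H:4]([C:10](C)=[O:8])[CH2:5]1`, and the substituted carbons C4 and C2 stay apart, with C5 between them. In the other, C4-C2 and C6-C5 form, as in `C/[N+:7]([CH2-:6])=[CH:4]/[C:10](C)=O.COC(=O)O[CH:2]=[CH2:5]>>COC(=O)O[C@@H:2]1[C@H:4]([C:10](C)=O)[N:7](C)[CH2:6][CH2:5]1`, and the substituted carbons end up bonded. In each pairing the C2-C5 and C4-N7 double bonds drop to single bonds. Each pairing also comes in two shapes, exo and endo: the methoxycarbonyloxy group on the alkene points away from the side of the dipole's middle atom, or to that side. That makes four paths: exo apart, endo apart, exo bonded and endo bonded.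

Three things are open. How far have the new bonds come at each transition state? How high is each barrier? What separates the transition states?

By bond order is meant the Wiberg bond order in the IAO basis, at B3LYP-D3(BJ)/def2-SVP. On the exo apart path the optimised structure has lengths of 2.45 Å for C4-C5 and 2.23 Å for C6-C2 at the transition state of the exo substituted carbons apart path, and the two forming bonds have made 32% of their change in bond order on average. The endo apart path has lengths of 2.49 Å for C4-C5 and 2.19 Å for C6-C2 at the transition state of the endo substituted carbons apart path, and the two forming bonds have made 31% of their change in bond order on average. For the exo bonded path the saddle point shows lengths of 2.72 Å for C4-C2 and 2.09 Å for C6-C5 at the transition state of the exo substituted carbons bonded path, and the two forming bonds have made 32% of their change in bond order on average. The endo bonded path comes with lengths of 2.46 Å for C4-C2 and 2.22 Å for C6-C5 at the transition state of the endo substituted carbons bonded path, and the two forming bonds have made 30% of their change in bond order on average.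

How high do these saddle points stand? Here the level is ωB97M-V/def2-TZVP//B3LYP-D3(BJ)/def2-SVP in the gas phase, energies are told in electronic energy and a barrier is measured from the separated molecules, save where something else is named. The calculation gives a barrier of 5.9 kcal/mol in electronic energy above the separated molecules at ωB97M-V/def2-TZVP//B3LYP-D3(BJ)/def2-SVP in the gas phase on the exo substituted carbons apart path. Its endo counterpart has a barrier of 4.9 kcal/mol in electronic energy above the separated molecules at ωB97M-V/def2-TZVP//B3LYP-D3(BJ)/def2-SVP in the gas phase on the endo substituted carbons apart path. Turning to the other pairing, the exo shape has a barrier of 6.0 kcal/mol in electronic energy above the separated molecules at ωB97M-V/def2-TZVP//B3LYP-D3(BJ)/def2-SVP in the gas phase on the exo substituted carbons bonded path. In the endo shape the figure is a barrier of 3.0 kcal/mol in electronic energy above the separated molecules at ωB97M-V/def2-TZVP//B3LYP-D3(BJ)/def2-SVP in the gas phase on the endo substituted carbons bonded path.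

Now the verdict, pair by pair. Within the exo pair, the barrier in electronic energy above the separated molecules at ωB97M-V/def2-TZVP//B3LYP-D3(BJ)/def2-SVP in the gas phase on the exo substituted carbons bonded path, 6.0 kcal/mol, and that on the exo substituted carbons apart path, 5.9 kcal/mol, are about the same. Within the endo pair, going from the endo substituted carbons apart path to the endo substituted carbons bonded path lowers the barrier in electronic energy above the separated molecules at ωB97M-V/def2-TZVP//B3LYP-D3(BJ)/def2-SVP in the gas phase by 1.9 kcal/mol, from 4.9 kcal/mol to 3.0 kcal/mol. The endo substituted carbons bonded path is favoured over the endo substituted carbons apart path, of the paths computed. Across all four, the lowest barrier in electronic energy above the separated molecules at ωB97M-V/def2-TZVP//B3LYP-D3(BJ)/def2-SVP in the gas phase in the series is 3.0 kcal/mol, on the endo substituted carbons bonded path.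

What separates the transition states? Take the balance between the two new bonds, starting with the apart pairing, where the calculation has a synchronicity of 0.86 at the transition state of the exo substituted carbons apart path and a synchronicity of 0.82 at the transition state of the endo substituted carbons apart path. The bonded pairing comes to a synchronicity of 0.64 at the transition state of the exo substituted carbons bonded path and a synchronicity of 0.80 at the transition state of the endo substituted carbons bonded path. Which new bond is the shorter in the bonded pairing? C4-C2 at the transition state of the exo substituted carbons bonded path, 2.72 Å, is longer than C6-C5, 2.09 Å. C6-C5 is further along than C4-C2 at the transition state of the exo substituted carbons bonded path. In the endo shape of that pairing, C6-C5 at the transition state of the endo substituted carbons bonded path, 2.22 Å, is shorter than C4-C2, 2.46 Å. As for the place of the saddle point along the path, the transition state is early in all four paths.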